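`[O:5]=[CH2:6]` and `O=C=[CH:3][CH3:11]` are the two starting molecules of the first reaction, and `C[NH:8][CH:13]=O` and `C=[CH:10][NH:2]N` are those of the second reaction. The first pair is formaldehyde and methylketene. In formaldehyde, C6 carries two hydrogens and a double bond to O5, and O5 carries no hydrogen. Methylketene is a chain of four heavy atoms: an oxygen, doubly bonded to the central ketene carbon, which is doubly bonded to C3, which is singly bonded to the methyl carbon C11. C3 bears one hydrogen, H3, and C11 bears three, among them H11. The second pair is a formamide with a methyl group on its nitrogen and vinylhydrazine. In the formamide, N8 bears the methyl group and one hydrogen and is joined to the formyl carbon C13, which bears one hydrogen and a double bond to oxygen. In vinylhydrazine, N2 bears one hydrogen and stands between an amino group and the vinyl carbon C10, and C10 bears one hydrogen and a double bond to a methylene end.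

In the first reaction, two hydrogens pass from the ketene to formaldehyde in the same step. H3-C3 breaks and C6-H3 forms, which puts H3 on the carbon of formaldehyde. H11-C11 breaks and O5-H11 forms, which puts H11 on its oxygen. The hydrogens leave neighbouring carbons, C3 and C11, and arrive on neighbouring atoms, C6 and O5. C6-O5 drops to a single bond, and C11-C3 rises to a double bond. The reacting atoms form a ring of six atoms at the transition state: C3, H3, C6, O5, H11 and C11. What leaves the step is `[CH3:6][OH:5]`, methanol, in which C6 is a methyl carbon bearing a hydroxyl group that holds H11, and `O=C=[C:3]=[CH2:11]`, a chain of four heavy atoms held by three double bonds, with C11 now a methylene end. The hydroxyl group and the third double bond of the chain were absent at the start.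

The second reaction trades groups between two nitrogens. N8-C13 breaks and C13-N2 forms, which carries the formyl group from N8 to N2. N2-C10 breaks and N8-C10 forms, which carries the vinyl group from N2 to N8. The reacting atoms form a ring of four atoms at the transition state: N8, C13, N2 and C10. What leaves the step is `C=[CH:10][NH:8]C`, in which N8 bears the methyl group, the vinyl group and one hydrogen, and `N[NH:2][CH:13]=O`, in which N2 bears the formyl group, the amino group and one hydrogen. The methyl group and the amino group take no part, and each stands on its own nitrogen at the end too. The carbonyl group at C13 and the double bond at C10 appear unchanged on the right. New at the end are a nitrogen holding both a methyl and a vinyl group, and a formyl group on a hydrazine unit.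

Side by side, the two drawings share some counts: two molecules go in and two come out, two bonds form and two break, and a carbonyl group stands on each side of the arrow. The differences are many. The reacting atoms of the first reaction are carbons, an oxygen and hydrogens, and those of the second reaction are two carbons and two nitrogens. All four bonds that change in the second reaction join nitrogen to carbon, and each is a single bond wherever it is drawn. The pair keeps one carbonyl group and one vinyl group from start to end. The first reaction trades a carbon-oxygen double bond for a carbon-carbon one, and both of its molecules end as different kinds of compound. Counted over the named atoms of the two drawings, in the first reaction a hydrogen is among the atoms whose bonds form or break, in the second reaction none is; both start from two molecules and end as two.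

Each barrier is counted from the separated molecules; all stand at ωB97M-V/def2-TZVP on geometries from B3LYP-D3(BJ)/def2-SVP in the gas phase. Zero-point and thermal terms come from a frequency calculation at B3LYP-D3(BJ)/def2-SVP, at 298.15 K. The first reaction's barrier in kcal/mol: electronic energy 58.2; with zero-point energy 56.0; enthalpy 54.8; free energy (harmonic, 1 atm) 66.5; free energy (low modes after Grimme, 1 M) 64.9. The second reaction's barrier in kcal/mol: electronic energy 60.6; with zero-point energy 62.0; enthalpy 60.6; free energy (harmonic, 1 atm) 75.5; free energy (low modes after Grimme, 1 M) 73.7.

Two molecules stand on the left of each drawing. At 298.15 K a move of the standard state from 1 atm to 1 M takes 1.9 kcal/mol (RT ln 24.46) off both free-energy barriers: two molecules become one saddle point in each reaction. Apart from the standard state, the last step moves the first reaction's barrier by +0.3 and the second's by +0.1 kcal/mol: the low modes' treatment after Grimme.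

The second reaction's barrier is the higher in both: by 2.4 kcal/mol in electronic energy and by 8.8 kcal/mol in free energy (low modes after Grimme, 1 M), a gap wider by 6.4 kcal/mol. Zero-point energy gives -3.6, the step to enthalpy +0.2, the step to free energy -3.2 and the last step +0.2 kcal/mol to the first reaction's barrier less the second's: in sum -6.4 kcal/mol, from -2.4 kcal/mol in electronic energy to -8.8 kcal/mol in free energy (low modes after Grimme, 1 M); a plus raises the first reaction's barrier against the second's. Of the four steps zero-point energy moves the gap most; among pairs of this kind computed alike in which one step leads at all, it is that step in 81 of every 100. Zero-point energy shifts the first reaction's barrier by -2.2 and the second reaction's by +1.4 kcal/mol; 3.6 kcal/mol lies between the two steps, and the lower one is the first reaction's.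

H11-C11 sits in the methyl group of the ketene, on the carbon joined to C3. Above 2,500 cm-1 the first reaction has six modes in the two separate molecules and four at the saddle point, the second eleven and eleven; in both the first count equals the number of bonds to hydrogen atoms; in the first reaction two bonds to hydrogen break, H3-C3 and H11-C11, and two such modes are missing at the saddle point; in the second reaction none breaks and none is missing. With the stretches of the bonds to hydrogen set beside everything else, the modes above 2,500 cm-1 move the first reaction's barrier by -8.5 and the second's by -0.9 kcal/mol: the first reaction's part is the lower by 7.6 kcal/mol; all other modes together move the first's by +6.3 and the second's by +2.3 kcal/mol.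

The first reaction hands two hydrogens from the ketene to formaldehyde, and the zero-point step is the lower where a hydrogen is among the atoms whose bonds form or break, as in 88 of 100 pairs of this kind. The modes above 2,500 cm-1 are the stretches of the bonds to hydrogen; in the first reaction the two bonds to hydrogen that break have no such stretch at the saddle point, and these stretches' zero-point energy comes off the barrier; of the 7.6 kcal/mol that the modes above 2,500 cm-1 put between the two barriers, all other modes together take back 4.0 kcal/mol.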